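The 1,3-dioxolan-2-yl member: `[CH3:9][OH:3].FC(F)(F)[C:4](C1OCCO1)=[O:5]>>[CH2:9]=[O:3].FC(F)(F)[C@H:4](C1OCCO1)[OH:5]`

The 2-pyridyl member: `[CH3:9][OH:3].FC(F)(F)[C:4](c1ccccn1)=[O:5]>>[CH2:9]=[O:3].FC(F)(F)[C@H:4](c1ccccn1)[OH:5]`

Each of the two reactions drawn here, read from left to right, is an uncatalysed transfer of two hydrogens from an alcohol to a carbonyl group.

The single change between the two structures is the group on C4. In the 1,3-dioxolan-2-yl member this group is a saturated five-membered ring of three carbons and two oxygens, bound to C4 through the ring carbon that lies between the two oxygens. In the 2-pyridyl member it is a six-membered ring of five carbons and one nitrogen, bound to C4 through the ring carbon next to that nitrogen. In both members C4 is the carbonyl carbon of a ketone: it is double-bonded to O5 and also carries a trifluoromethyl group. The changed group stands directly on an atom that forms a new bond. The partner of each ketone is methanol, in which C9 bears H9 and O3 bears H3. In both reactions two bonds form, H9-C4 and H3-O5, and two break, H9-C9 and O3-H3. C9-O3 rises to a double bond and C4-O5 drops to a single bond. The products are formaldehyde and a secondary alcohol, whose C4 carries the former H9, the hydroxyl oxygen O5 with the former H3, the trifluoromethyl group and the group of the member.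

Which barrier is the lower is said only for gaps over 1.0 kcal/mol; all barriers here are electronic energies in the gas phase; the zero of both barriers is the separated molecules; each structure is the one optimised at B3LYP-D3(BJ)/def2-SVP, whatever the level of its energy.

The barriers at B3LYP-D3(BJ)/def2-SVP are 13.8 kcal/mol for the 1,3-dioxolan-2-yl member and 19.7 kcal/mol for the 2-pyridyl member; between the two lies a gap of 5.9 kcal/mol, the 1,3-dioxolan-2-yl member being the lower.

At B3LYP-D3(BJ)/def2-TZVP one finds a barrier of 20.6 kcal/mol for the 1,3-dioxolan-2-yl member and of 25.6 kcal/mol for the 2-pyridyl member, a gap of 5.0 kcal/mol with the 1,3-dioxolan-2-yl member as the lower.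

Between B3LYP-D3(BJ)/def2-SVP and B3LYP-D3(BJ)/def2-TZVP the two barriers move by +6.8 kcal/mol (the 1,3-dioxolan-2-yl member) and +5.9 kcal/mol (the 2-pyridyl member); the gap between the two, counted as the 2-pyridyl member's barrier less the 1,3-dioxolan-2-yl member's, changes from +5.9 kcal/mol to +5.0 kcal/mol, by 0.9 kcal/mol.

Over 250 counted pairs, made of 226 reactions of this class, the median size of a barrier's move is 5.5 kcal/mol, that of a gap's move 0.4 kcal/mol; 0.8 kcal/mol or less holds for eight of ten gaps; the order that is called at B3LYP-D3(BJ)/def2-SVP, in 136 pairs, stands at B3LYP-D3(BJ)/def2-TZVP in 104, is turned round in none and is too close to call in 32; the count holds this pair too.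

If a further pair of this class is in question, what the gap is at B3LYP-D3(BJ)/def2-SVP serves as the estimate at B3LYP-D3(BJ)/def2-TZVP, and 0.8 kcal/mol is what eight of ten keep within; a single barrier is another matter: its median move, 5.5 kcal/mol, is at least twice the gap's, 0.4 kcal/mol; how true either level is lies outside these numbers.

For this pair the gap's move is 0.9 kcal/mol: beyond the 0.8 kcal/mol of eight in ten; the order of the two holds, with the 1,3-dioxolan-2-yl member the lower at B3LYP-D3(BJ)/def2-SVP as at B3LYP-D3(BJ)/def2-TZVP.

How often such an estimate holds was counted on some computed cases of the class; for further cases it may hold less often.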